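`C[S@:5](=[O:4])[C:3](C)(C)[CH2:2]CCC#N>>C[S:5][OH:4].C[C:3](C)=[CH:2]CCC#N`

`C[S@@:5](=[O:4])[C:3](C)(C)[CH2:2]CC1CC1>>C[S:5][OH:4].C[C:3](C)=[CH:2]CC1CC1`

Read from left to right, both reactions drawn here are of one class: each is a sulfoxide syn elimination.

In the cyanomethyl member and the cyclopropyl member alike, the reacting end of the molecule is the same. S5 carries a methyl group and a doubly bound oxygen, O4, and is joined to C3. C3 bears two methyl groups, and its remaining bond goes to C2, a methylene carbon that holds H2. In both reactions H2-O4 forms, while H2-C2 and C3-S5 break. C2-C3 rises to a double bond, and S5-O4 drops to a single bond.

The one change lies along the chain. C2 carries a further methylene group, and that methylene carries the cyanomethyl group in the cyanomethyl member and the cyclopropyl group in the cyclopropyl member. The changed group therefore stands one carbon away from C2, on no atom that gains or loses a bond but on a neighbour of one. The cyano group ends its chain, and the cyclopropyl group is a three-membered carbon ring; as drawn, neither takes part in the bond changes.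

Each reaction gives two products. One is common to both: a small molecule in which S5 bears the methyl group and O4, and O4 bears the former H2. The other is an alkene with two methyl groups on C3 and, on C2, one hydrogen and the methylene that holds the changed group.

Both members' barriers are counted from the reactant at its lowest located minimum; the geometries come from B3LYP-D3(BJ)/def2-SVP for both kinds of energy, the harmonic frequencies from the same level; the numbers compared are barriers at B3LYP-D3(BJ)/def2-SVP in the gas phase; at 1.0 kcal/mol or less a gap counts as too close to call; 298.15 K and 1 atm, ideal gas, are the conditions of the free energies.

The cyanomethyl member comes to a barrier of 22.6 kcal/mol in electronic energy, the cyclopropyl member to one of 21.1 kcal/mol, a gap of 1.5 kcal/mol with the cyclopropyl member as the lower.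

The barriers in free energy are 17.9 kcal/mol for the cyanomethyl member and 17.4 kcal/mol for the cyclopropyl member, a gap of 0.5 kcal/mol: too close to call.

With the change of the kind of energy the cyanomethyl member's barrier moves by -4.7 kcal/mol and the cyclopropyl member's by -3.7 kcal/mol; taken as the cyclopropyl member's barrier less the cyanomethyl member's, the gap is -1.5 kcal/mol in electronic energy and -0.5 kcal/mol in free energy, a move of 1.0 kcal/mol.

Among 71 counted pairs that 85 reactions of the class form, barriers move by 4.3 kcal/mol in the median, gaps by 0.6 kcal/mol, each taken without its sign; in eight of ten pairs the gap moves by 1.4 kcal/mol at most; 41 of the pairs have a gap that is called in electronic energy: in free energy the order is kept in 33 of these, turned round in none and too close to call in 8; this pair is among those counted.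

Should a further pair of this class come up, the estimate of the gap in free energy is the gap in electronic energy, to within 1.4 kcal/mol in eight cases of ten; a single barrier is another matter: its median move, 4.3 kcal/mol, is at least twice the gap's, 0.6 kcal/mol; these numbers leave aside how near the harmonic treatment comes to the truth.

Here the gap moves by 1.0 kcal/mol, which is within the allowance of 1.4 kcal/mol; the cyclopropyl member has the lower barrier in electronic energy; in free energy the two are too close to call.

How often such an estimate holds was counted on some computed cases of the class; for further cases it may hold less often.

B3LYP-D3(BJ)/def2-SVP puts the electronic barriers too low: on the same geometries ωB97M-V/def2-TZVP gives 34.8 kcal/mol for the cyanomethyl member and 34.9 kcal/mol for the cyclopropyl member. By those values the two barriers are too close to rank. In free energy, by the same corrections as above, they become 30.1 kcal/mol for the cyanomethyl member and 31.2 kcal/mol for the cyclopropyl member, so there the cyanomethyl member has the lower barrier.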